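Start with what is drawn. In `C=[C:2](/[N:4]=[N:8]/C)[OH:5]` the carbon C2 carries three things: a terminal methylene group through a double bond, the hydroxyl oxygen O5, and the nitrogen N4. N4 is doubly bonded to N8, and N8 carries a methyl group. The hydroxyl group therefore sits two atoms away from the nitrogen that bears the methyl group.

The product is `C=[C:2]=[N:4][N:8](C)[OH:5]`. Here the hydroxyl group stands on N8, next to the methyl group, and C2 has become the middle atom of a chain of two cumulated double bonds, one to the methylene carbon and one to N4. Reading the two drawings against each other gives the bond changes. O5-N8 forms. C2-O5 breaks. N4-N8 drops to a single bond, and C2-N4 rises to a double bond. The whole hydroxyl group moves from carbon to nitrogen, with its hydrogen still attached to O5.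

For that move O5 has to reach N8 while C2 and N4 lie between them, and at the saddle point the reacting atoms C2, N4, N8 and O5 form a ring of four atoms. The saddle point and the minima on both sides of it were optimised at B3LYP-D3(BJ)/def2-SVP; the other levels are single points on those geometries.

Two questions are open for somebody who wants to quote a number for this step. How high is the barrier for the hydroxyl shift? And what does each level make of it?

A word on conventions comes before any energy: what follows is electronic energy at B3LYP-D3(BJ)/def2-SVP in the gas phase wherever nothing else is named, with each barrier counted from the minimum at the reactant end of the path.

As for the barrier of the shift, on the geometries optimised at B3LYP-D3(BJ)/def2-SVP, the saddle point's and those of the minima on both sides, the barrier in electronic energy above the minimum at the reactant end of the path in the gas phase comes to 87.8 kcal/mol at B3LYP-D3(BJ)/def2-SVP, 94.1 kcal/mol at M06-2X/def2-TZVP and 89.2 kcal/mol at ωB97M-V/def2-TZVP.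

The energy of the product end is the next thing to ask about. At the geometry's own level the step has a 38.7 kcal/mol reaction energy in electronic energy between the minima at the two ends of the path at B3LYP-D3(BJ)/def2-SVP in the gas phase. The first single point gives a 39.6 kcal/mol reaction energy in electronic energy between the minima at the two ends of the path at M06-2X/def2-TZVP//B3LYP-D3(BJ)/def2-SVP in the gas phase. The second single point gives a 39.9 kcal/mol reaction energy in electronic energy between the minima at the two ends of the path at ωB97M-V/def2-TZVP//B3LYP-D3(BJ)/def2-SVP in the gas phase.

That leaves the differences in the barrier against the geometry's own level, in the same order of levels. For the first, in electronic energy in the gas phase, the change from B3LYP-D3(BJ)/def2-SVP to M06-2X/def2-TZVP//B3LYP-D3(BJ)/def2-SVP raises the barrier, counted from the minimum at the reactant end of the path, by 6.4 kcal/mol. For the second, in electronic energy in the gas phase, the change from B3LYP-D3(BJ)/def2-SVP to ωB97M-V/def2-TZVP//B3LYP-D3(BJ)/def2-SVP raises the barrier, counted from the minimum at the reactant end of the path, by 1.5 kcal/mol.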